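`CC(=O)[N-:2]/[N+:7](C)=[N:9]/C(F)F.Br[C:5]#[CH:6]>>CC(=O)[N:2]1[N:7](C)[N:9](C(F)F)[C:5](Br)=[CH:6]1`

`CC(=O)[N-:2]/[N+:7](C)=[N:9]/C1CC1.Br[C:5]#[CH:6]>>CC(=O)[N:2]1[N:7](C)[N:9](C2CC2)[C:5](Br)=[CH:6]1`

Taken from left to right as drawn, each of the two reactions is a 1,3-dipolar cycloaddition of an azimine to an alkyne.

Common to the difluoromethyl member and the cyclopropyl member are the alkyne, which bears bromine on C5 and hydrogen on C6, and the three-nitrogen chain of the azimine, with an acetyl group on N2 and a methyl group on N7. On the left-hand side of each member stand two separate molecules: the azimine, with a formal negative charge on N2 and a formal positive charge on N7, and the alkyne. On the right-hand side stands one neutral molecule, a five-membered ring of N2, N7, N9, C5 and C6. The right-hand side has two bonds that the left-hand side lacks: N9-C5 and N2-C6. No bond between these atoms is gone. N9-N7, a double bond on the left-hand side, drops to a single bond, and C5-C6, a triple bond there, is a double bond in the ring. The one group that is changed is difluoromethyl in the difluoromethyl member and cyclopropyl in the cyclopropyl member. On both sides it is bonded directly to N9, an atom whose bonds change.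

What is compared throughout is the electronic reaction energy in the gas phase; the four numbers rest on the structures optimised at B3LYP-D3(BJ)/def2-SVP; for both members the reaction energy is taken between the separate, relaxed molecules of the two sides, right-hand side less left-hand side; lower means more negative or less positive, and a lower member is named only where the two differ by more than 1.0 kcal/mol.

At B3LYP-D3(BJ)/def2-SVP the difluoromethyl member shows a reaction energy of -74.1 kcal/mol, the cyclopropyl member one of -68.1 kcal/mol: the difluoromethyl member is lower in reaction energy by 6.0 kcal/mol.

The reaction energies at B3LYP-D3(BJ)/def2-TZVP are -65.2 kcal/mol (the difluoromethyl member) and -58.8 kcal/mol (the cyclopropyl member): the difluoromethyl member is lower in reaction energy by 6.4 kcal/mol.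

On paper, the cyclopropyl member's reaction forwards and the difluoromethyl member's backwards add up to an exchange, whose energy is the cyclopropyl member's reaction energy less the difluoromethyl member's.

The shifts from B3LYP-D3(BJ)/def2-SVP to B3LYP-D3(BJ)/def2-TZVP are +8.9 kcal/mol (the difluoromethyl member) and +9.3 kcal/mol (the cyclopropyl member); the difference was +6.0 kcal/mol and becomes +6.4 kcal/mol: a change of 0.4 kcal/mol.

From 390 reactions of this class 590 pairs were formed and counted: the median shift of a reaction energy is 9.5 kcal/mol in size, the median change of a difference 1.1 kcal/mol; eight in ten differences change by 1.8 kcal/mol or less; a lower member can be named at B3LYP-D3(BJ)/def2-SVP in 463 pairs: at B3LYP-D3(BJ)/def2-TZVP the same member is lower in 425, the other in none, and the call is too close in 38; this pair was itself counted for the class.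

If a further pair from the class is to be judged, the difference at B3LYP-D3(BJ)/def2-TZVP can be put equal to the one at B3LYP-D3(BJ)/def2-SVP, a rule that is off by 1.8 kcal/mol or less eight times out of ten; the ranking is kept in 425 of 463 ranked pairs; a difference changes by 1.1 kcal/mol in the median, a reaction energy on its own shifts by 9.5 kcal/mol: at least twice as much; the 1.8 kcal/mol reflects how the differences scatter, not how accurate either level is.

The rule, applied to this pair, misses by 0.4 kcal/mol, within the 1.8 kcal/mol allowed; and the difluoromethyl member keeps the lower reaction energy from B3LYP-D3(BJ)/def2-SVP to B3LYP-D3(BJ)/def2-TZVP.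

How often such an estimate holds was counted on some computed cases of the class; for further cases it may hold less often.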